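What happens, bond by bond, when this alkyne meets this boron compound, and how high is the climb?

Start with what the drawing gives: `CC(C)(C(F)(F)F)[C:2]#[CH:8].Cl[B:1](Cl)[Cl:7]>>CC(C)(C(F)(F)F)/[C:2](=[CH:8]/[Cl:7])[B:1](Cl)Cl`. C2 is the inner alkyne carbon, and it carries a quaternary carbon with two methyl groups and the trifluoromethyl group. C8 is the terminal alkyne carbon and carries one hydrogen. B1 carries three chlorine atoms, and Cl7 is the one that moves. The step drawn here, read from left to right, is a haloboration of an alkyne, boron and the halogen adding to one side over four centres. Reading the two sides against each other, C2-B1 forms, C8-Cl7 forms and B1-Cl7 breaks.

Now take the structures alone, with no calculation in hand. A blind forecaster reasoned that boron would draw electron density out of the triple bond and begin the C2-B1 bond. It reasoned that positive character would then build at C8 and that Cl7 would swing over to that carbon. The forecaster expected C8-Cl7 to close only once C2-B1 had developed. It concluded that the path should run in two stages, boron capture and then chlorine migration. The forecaster argued that the saddle should sit near the middle of the path since chlorine transfer would trail boron binding. The forecaster judged that the trifluoromethyl group would make the alkyne a poorer nucleophile, and it judged that the pull of boron would balance this in the barrier. From that balance it inferred a value for the barrier.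

Now we can follow the calculation along the path. The level is B3LYP-D3(BJ)/def2-SVP in the gas phase and the energies are given in electronic energy, unless something else is named; a barrier is counted from the complex of the two partners. The charges are IAO charges and the bond orders are of Wiberg's kind, in the IAO basis. The atoms to watch are B1, C2, C8 and Cl7. 24% into the stretch of the path in which the bonds change, the electronic energy at B3LYP-D3(BJ)/def2-SVP in the gas phase stands at 17.3 kcal/mol above the complex of the two partners; C2-B1 is 2.05 Å long (bond order 0.33), C8-Cl7 is 2.73 Å long (0.02), B1-Cl7 is 1.82 Å long (1.01).

Where does the transition state lie? The transition state lies at 45% of the stretch of the path in which the bonds change. On its place along the stretch, the blind forecast that the transition state would be central does not hold: the three forming and breaking bonds have made 38% of their change in bond order at the transition state, on average: by that measure (under 40% early, over 60% late) it is early; where it lies on the way, in per cent of the stretch, is another measure.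

How high is that saddle? The climb comes out as a barrier in electronic energy above the complex of the two partners at ωB97M-V/def2-TZVP//B3LYP-D3(BJ)/def2-SVP in the gas phase that comes to 22.1 kcal/mol. Beside it stands a barrier in electronic energy above the complex of the two partners at B3LYP-D3(BJ)/def2-SVP in the gas phase that comes to 19.6 kcal/mol. The blind forecast of 19.0 kcal/mol for the barrier in electronic energy above the complex of the two partners at B3LYP-D3(BJ)/def2-SVP in the gas phase lies 0.6 kcal/mol under the calculated value and counts as a hit.

Do the three bonds change together or one after the other? The blind forecast that C2-B1 would change before C8-Cl7 along the path holds: along the path C8-Cl7 lags behind C2-B1. Along the path C2-B1 changes before B1-Cl7, and along the path C8-Cl7 and B1-Cl7 change together. The blind forecast that the path would run in two stages does not hold: the path runs in one stage.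

Now look at C8 and Cl7 once more, along with B1. 98% into the stretch of the path in which the bonds change, the electronic energy at B3LYP-D3(BJ)/def2-SVP in the gas phase stands at 4.9 kcal/mol below the complex of the two partners; C2-B1 is 1.56 Å long (bond order 0.94), C8-Cl7 is 1.79 Å long (0.99), B1-Cl7 is 2.56 Å long (0.16). At 98% of that stretch the path is not yet at its end: the energy there lies 7.1 kcal/mol above the minimum at the product end of the path. The step carries a -12.0 kcal/mol reaction energy in electronic energy between the minima at the two ends of the path at B3LYP-D3(BJ)/def2-SVP in the gas phase.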